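In the nitrone `C=CC[N+:5](=[CH2:6])[O-:3]` the carbon C6 is a methylene end that bears only hydrogens, N5 carries an allyl group and O3 holds the formal negative charge. In the alkyne `[CH:1]#[C:7]C(=O)OCC` the ester group stands on C7, while C1 is the terminal carbon with one hydrogen. The product `C=CC[N:5]1[CH2:6][CH:1]=[C:7](C(=O)OCC)[O:3]1` is a ring of five atoms. C6-C1 forms and O3-C7 forms, which places the ester group on the ring carbon next to oxygen. C6-N5 drops to a single bond, and C1-C7 is left as the double bond of the ring.

The forecaster reasoned that the ester group would pull electron density out of the triple bond and leave C1 willing to accept density from the unhindered C6. It thought that the allyl group would remain a spectator. The barrier should therefore lie below that of a hydrocarbon alkyne, in the forecaster's view. For the reaction energy the forecaster argued that two strong single bonds would replace two weaker pi bonds, and it expected the closing of the ring to cost little against that.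

A word on convention is needed at this point: what follows is electronic energy at ωB97M-V/def2-TZVP on geometries from B3LYP-D3(BJ)/def2-SVP in the gas phase wherever nothing else is named, with each barrier counted from the separated molecules. For this saddle point, whose reacting atoms form a ring of five, the calculation yields an 8.4 kcal/mol barrier in electronic energy above the separated molecules at ωB97M-V/def2-TZVP//B3LYP-D3(BJ)/def2-SVP in the gas phase. On the height of the saddle point, the blind forecast of 13.0 kcal/mol for the barrier in electronic energy above the separated molecules at ωB97M-V/def2-TZVP//B3LYP-D3(BJ)/def2-SVP in the gas phase was 4.6 kcal/mol too high. The energy of the whole step comes out as a reaction energy of -55.4 kcal/mol in electronic energy between the separate, relaxed molecules of the two sides at ωB97M-V/def2-TZVP//B3LYP-D3(BJ)/def2-SVP in the gas phase. The blind forecast of -47.0 kcal/mol for the reaction energy in electronic energy between the separate, relaxed molecules of the two sides at ωB97M-V/def2-TZVP//B3LYP-D3(BJ)/def2-SVP in the gas phase was 8.4 kcal/mol too high.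

The starting point of the count is the next matter. The two partners form a complex on the way to the saddle point, and from that zero the same structure stands as a 15.1 kcal/mol barrier in electronic energy above the complex of the two partners at ωB97M-V/def2-TZVP//B3LYP-D3(BJ)/def2-SVP in the gas phase. At the level of the geometries themselves, counted from the complex of the two partners the barrier in electronic energy at B3LYP-D3(BJ)/def2-SVP in the gas phase is 9.8 kcal/mol higher than counted from the separated molecules. One caution: in a basis of this size each partner borrows the other's basis functions once the two are close, which lowers the complex and the transition state by a few kcal/mol against the separated molecules (basis-set superposition).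

There remains the level of theory, with the structures kept as they are: on the geometries optimised at B3LYP-D3(BJ)/def2-SVP, the saddle point's and those of the minima on both sides, the barrier in electronic energy above the separated molecules in the gas phase comes to 2.4 kcal/mol at B3LYP-D3(BJ)/def2-SVP, 1.4 kcal/mol at B3LYP-D3(BJ)/6-31G(d), 7.8 kcal/mol at M06-2X/6-311+G(d,p), 4.8 kcal/mol at M06-2X/6-31G(d) and 8.4 kcal/mol at ωB97M-V/def2-TZVP. Two of these entries can be stated as shifts. Set against B3LYP-D3(BJ)/def2-SVP, M06-2X/6-31G(d)//B3LYP-D3(BJ)/def2-SVP raises the barrier, counted from the separated molecules, by 2.3 kcal/mol, both in electronic energy in the gas phase. With the other basis set of that functional, set against B3LYP-D3(BJ)/def2-SVP, M06-2X/6-311+G(d,p)//B3LYP-D3(BJ)/def2-SVP raises the barrier, counted from the separated molecules, by 5.4 kcal/mol, both in electronic energy in the gas phase.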